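`C[C:5]#[N+:4][CH2-:3].CC/[CH:7]=[CH:9]/[N+](=O)[O-]`

The bonds to be made are C5-C9 and C3-C7, in the reaction `C[C:5]#[N+:4][CH2-:3].CC/[CH:7]=[CH:9]/[N+](=O)[O-]>>CC[C@@H:7]1[CH2:3][N:4]=[C:5](C)[C@H:9]1[N+](=O)[O-]`. The step drawn here, read from left to right, is a 1,3-dipolar cycloaddition of a nitrile ylide to an alkene. The left-hand side holds two molecules. In the ylide, the methylene end C3 carries the formal negative charge and is bonded to N4, which carries the formal positive charge; N4 is triply bonded to C5, and C5 bears a methyl group. The second molecule is an alkene, drawn trans, with its double bond between C7 and C9, an ethyl group on C7 and a nitro group on C9. The product is a five-membered ring that contains one nitrogen atom and one carbon-nitrogen double bond. In that ring, C5-C9 is a new bond from the methyl-bearing carbon of the ylide to the nitro-bearing carbon of the alkene, and C3-C7 is a new bond from the methylene carbon to the ethyl-bearing carbon. C9-C7 drops to a single bond, and the triple bond of the ylide is a double bond in the product. The formal charges on C3 and N4 are gone. C7 and C9 each keep one hydrogen and are drawn as stereocentres.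

Each reaction energy is taken between the separate, relaxed molecules of the two sides; only the level of the energy changes: the geometries are those of B3LYP-D3(BJ)/def2-SVP; the comparison is of electronic energies in the gas phase. This step's reaction energy is -63.5 kcal/mol at B3LYP/def2-SVP and -71.7 kcal/mol at B3LYP-D3(BJ)/def2-SVP: a shift of -8.2 kcal/mol. For this class (262 counted steps), the shift has a median of -7.4 kcal/mol, eight of ten from -9.0 kcal/mol to -6.1 kcal/mol; this step, one of those counted, lies inside that span. For a further step of this class, the reaction energy at B3LYP-D3(BJ)/def2-SVP is estimated as the one at B3LYP/def2-SVP less 7.4 kcal/mol; the margin is 1.6 kcal/mol, as far as that span reaches from the median; the margin tells how well the one level can stand in for the other in this class, not how accurate either is. Applied to this step, the rule turns -63.5 kcal/mol into -70.9 kcal/mol (less 7.4 kcal/mol), where B3LYP-D3(BJ)/def2-SVP gives -71.7 kcal/mol, 0.8 kcal/mol away, inside the margin.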